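`CC[C:5]#[N+:3][CH2-:4].C[C:8]1=[CH:7]C1>>CC[C:5]1=[N:3][CH2:4][C@H:7]2C[C@@:8]12C`

`[CH:5]#[N+:3][CH2-:4].C[C:8]1=[CH:7]C1>>C[C@@:8]12C[C@@H:7]1[CH2:4][N:3]=[CH:5]2`

One class holds both reactions shown: taken from left to right as drawn, either one is a 1,3-dipolar cycloaddition of a nitrile ylide to an alkene.

The ethyl member and the hydrogen member start from the same alkene, a three-membered ring with a methyl group on C8 and a double bond between C8 and C7. Its partner on the left-hand side is in each case a nitrile ylide: C5 is triply bonded to N3, which bears the positive charge, and N3 is bonded to the methylene end C4, which bears the negative charge. On the right-hand side stands one molecule: a five-membered ring with one nitrogen, sharing an edge with a three-membered ring. It has two bonds that the left-hand side lacks, C5-C8 and C4-C7. C8-C7 drops to a single bond, and the triple bond between C5 and N3 is a double bond on the right. The one group that changes is on C5: the ethyl member carries an ethyl group there, the hydrogen member a hydrogen. On both sides that group sits directly on C5, an atom whose bonds change.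

Either member's reaction energy is a difference between the separate, relaxed molecules of the two sides: right-hand side less left-hand side; the four numbers rest on the structures optimised in the gas phase; the level B3LYP-D3(BJ)/def2-SVP and electronic energy are common to the four reaction energies; reaction energies are ranked with their signs, the more negative being the lower, and not ranked at 1.0 kcal/mol or less apart. The ethyl member's reaction energy in the gas phase amounts to -95.8 kcal/mol, the hydrogen member's to -94.0 kcal/mol; the difference comes to 1.8 kcal/mol, and the lower value belongs to the ethyl member. Taken in a conductor-like polarizable continuum model of acetonitrile, the reaction energy is -95.5 kcal/mol in the ethyl member's case and -93.5 kcal/mol in the hydrogen member's: the ethyl member is lower in reaction energy by 2.0 kcal/mol. The difference, the hydrogen member's reaction energy less the ethyl member's, is itself a reaction energy: that of a formal exchange, the hydrogen member's reaction run forwards and the ethyl member's run backwards. From the gas phase to the conductor-like model of acetonitrile, +0.3 kcal/mol is the shift of the ethyl member's reaction energy and +0.5 kcal/mol that of the hydrogen member's; the difference reads +1.8 kcal/mol in the gas phase and +2.0 kcal/mol in the conductor-like model of acetonitrile and so changes by 0.2 kcal/mol. From 176 reactions of this class 149 pairs were formed and counted: one reaction energy shifts by 0.5 kcal/mol and a pair's difference by 0.4 kcal/mol (median sizes); in eight pairs out of ten the difference changes by 0.6 kcal/mol at most; a lower member is named in the gas phase in 115 pairs; in the conductor-like model of acetonitrile that member stays lower in 111, gives way in none, and the call is too close in 4; that count includes this pair. For one more pair from the class, take the difference as it stands in the gas phase and use that value in the conductor-like model of acetonitrile: eight pairs out of ten stay within 0.6 kcal/mol; of the 115 ranked pairs the ranking survives in 111; single reaction energies are shifted more, but less than twice as much: 0.5 kcal/mol against 0.4 kcal/mol in the median; what is measured is the change of medium, not the error of the continuum model. For this pair the rule is off by 0.2 kcal/mol, a miss within the 0.6 kcal/mol that covers eight pairs in ten; and the ethyl member keeps the lower reaction energy from the gas phase to the conductor-like model of acetonitrile.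

How often such an estimate holds was counted on some computed cases of the class; for further cases it may hold less often.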